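Look at the left-hand structure, `[C-:9]#[N+:3][CH2:2]CC1CCC1`. A cyclobutane ring carries a two-carbon chain, and the end of that chain, C2, is a plain methylene holding the isocyano group through N3. N3 bears the formal plus charge and the terminal C9 the formal minus. C2 carries two hydrogens and the neighbouring methylene, and the ring begins one carbon beyond that. On the right, `[N:3]#[C:9][CH2:2]CC1CCC1`, the same chain ends in a cyano group, with C9 on C2 and N3 at the end. The bond C2-C9 forms and C2-N3 breaks, so the group has turned end for end on C2.

The step drawn here, read from left to right, is a rearrangement of an isocyanide to a nitrile.

The saddle point and the minima on both sides were optimised at B3LYP-D3(BJ)/def2-SVP in the gas phase, and every other level here is a single point on those structures. What does each of those levels do to the barrier? And how high is the barrier at each of them? Energies are given in electronic energy at B3LYP-D3(BJ)/def2-SVP in the gas phase, unless something else is named, and a barrier is counted from the reactant at its lowest located minimum.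

Start with the dispersion term: at B3LYP-D3(BJ)/def2-SVP, in electronic energy, the D3(BJ) dispersion term moves the barrier, counted from the reactant at its lowest located minimum, by 0.2 kcal/mol, which counts as about the same. Now keep that functional and change the basis set. In electronic energy in the gas phase, the change from B3LYP-D3(BJ)/def2-SVP to B3LYP-D3(BJ)/def2-TZVP//B3LYP-D3(BJ)/def2-SVP lowers the barrier, counted from the reactant at its lowest located minimum, by 3.3 kcal/mol. Next comes a second functional, with two basis sets. For the first of them, in electronic energy in the gas phase, the change from B3LYP-D3(BJ)/def2-SVP to M06-2X/6-31G(d)//B3LYP-D3(BJ)/def2-SVP lowers the barrier, counted from the reactant at its lowest located minimum, by 3.5 kcal/mol. For the other, in electronic energy in the gas phase, the change from B3LYP-D3(BJ)/def2-SVP to M06-2X/6-311+G(d,p)//B3LYP-D3(BJ)/def2-SVP lowers the barrier, counted from the reactant at its lowest located minimum, by 4.6 kcal/mol. The remaining level is ωB97X-D/def2-TZVP: in electronic energy in the gas phase, the change from B3LYP-D3(BJ)/def2-SVP to ωB97X-D/def2-TZVP//B3LYP-D3(BJ)/def2-SVP lowers the barrier, counted from the reactant at its lowest located minimum, by 3.0 kcal/mol.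

Now the barriers themselves, in the same order. The geometry's own level gives a barrier of 43.3 kcal/mol in electronic energy above the reactant at its lowest located minimum at B3LYP-D3(BJ)/def2-SVP in the gas phase. Dropping the dispersion term leaves a barrier of 43.5 kcal/mol in electronic energy above the reactant at its lowest located minimum at B3LYP/def2-SVP//B3LYP-D3(BJ)/def2-SVP in the gas phase. The change of basis set brings a barrier of 40.0 kcal/mol in electronic energy above the reactant at its lowest located minimum at B3LYP-D3(BJ)/def2-TZVP//B3LYP-D3(BJ)/def2-SVP in the gas phase. The second functional shows a barrier of 39.7 kcal/mol in electronic energy above the reactant at its lowest located minimum at M06-2X/6-31G(d)//B3LYP-D3(BJ)/def2-SVP in the gas phase, and with its other basis set a barrier of 38.6 kcal/mol in electronic energy above the reactant at its lowest located minimum at M06-2X/6-311+G(d,p)//B3LYP-D3(BJ)/def2-SVP in the gas phase. The remaining level gives a barrier of 40.3 kcal/mol in electronic energy above the reactant at its lowest located minimum at ωB97X-D/def2-TZVP//B3LYP-D3(BJ)/def2-SVP in the gas phase.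

What about the two ends of the step, the isocyano compound and the cyano compound? The geometry's own level gives a reaction energy of -20.0 kcal/mol in electronic energy between the separate, relaxed molecules of the two sides at B3LYP-D3(BJ)/def2-SVP in the gas phase. Next stands a reaction energy of -20.3 kcal/mol in electronic energy between the separate, relaxed molecules of the two sides at B3LYP/def2-SVP//B3LYP-D3(BJ)/def2-SVP in the gas phase, and then a reaction energy of -21.4 kcal/mol in electronic energy between the separate, relaxed molecules of the two sides at B3LYP-D3(BJ)/def2-TZVP//B3LYP-D3(BJ)/def2-SVP in the gas phase. The second functional gives a reaction energy of -20.8 kcal/mol in electronic energy between the separate, relaxed molecules of the two sides at M06-2X/6-31G(d)//B3LYP-D3(BJ)/def2-SVP in the gas phase, and then a reaction energy of -20.4 kcal/mol in electronic energy between the separate, relaxed molecules of the two sides at M06-2X/6-311+G(d,p)//B3LYP-D3(BJ)/def2-SVP in the gas phase. The calculation closes with a reaction energy of -21.2 kcal/mol in electronic energy between the separate, relaxed molecules of the two sides at ωB97X-D/def2-TZVP//B3LYP-D3(BJ)/def2-SVP in the gas phase.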